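What has to be made and broken to get from the open chain to the ring in `C/[N:9]=[CH:7]/[N-:6][N+:1]#[C:3]c1cccnc1>>C[n:9]1[cH:7][n:6][n:1][c:3]1-c1cccnc1`?

The step drawn here, read from left to right, is a ring closure of an N-imidoyl nitrile imine to a 4H-1,2,4-triazole.

One bond has to be made, C3-N9, and no bond has to be broken. Read the open chain as drawn, from its methyl end. The methyl group stands on N9, and N9 carries a double bond to C7. C7 bears one hydrogen and a single bond to N6, N6 is joined to N1, and a triple bond links N1 to C3. N6 carries the formal negative charge and N1 the formal positive charge. C3, at the other end of the chain, holds a pyridine ring, bound through a ring carbon that is separated from the ring nitrogen by one further carbon. When C3-N9 forms, the product has a five-membered ring of N9, C7, N6, N1 and C3, and it carries no formal charges. C7-N9 drops to a single bond, N6-C7 rises to a double bond, and C3-N1, triple in the reactant, is drawn double in the product.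

The structures are the gas-phase ones throughout, and a solvent model is laid on them in single-point calculations; barriers are heights above the reactant at its lowest located minimum; the level is B3LYP-D3(BJ)/def2-SVP throughout, and the kind of energy is electronic. The barrier of this step is 5.8 kcal/mol in the gas phase, 6.1 kcal/mol in a conductor-like polarizable continuum model of acetonitrile, a shift of +0.3 kcal/mol with the change of medium. Among the steps counted for the class, 44 in all, the barrier shifts by a median of +0.9 kcal/mol, in eight of ten steps by +0.3 kcal/mol to +1.4 kcal/mol; this step belongs to those counted and lies at the lower edge of that span. Where a further step of this class comes in, the barrier in the gas phase plus 0.9 kcal/mol serves as the estimate of the one in the conductor-like model of acetonitrile; that estimate has a margin of 0.6 kcal/mol (so far does the span reach from its median); the margin is on the shift alone, not on how true the continuum model is; at 0.6 kcal/mol the margin is over half of the median's 0.9 kcal/mol: the rule says which way the barrier shifts rather than how far. On the present step 5.8 kcal/mol plus 0.9 kcal/mol comes out at 6.7 kcal/mol, beside 6.1 kcal/mol computed in the conductor-like model of acetonitrile; the gap, 0.6 kcal/mol, lies inside the margin; without the 0.9 kcal/mol of the rule the gap is 0.3 kcal/mol, the smaller of the two: here the 0.9 kcal/mol takes the estimate further off.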